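The bonds that form and break in this case belong to a pyridyl chromanone and an iridium hydride complex, drawn here as they meet: `c1ccc([C@@H]2C[C:5](=[O:4])c3ccccc3O2)nc1.[IrH+:3]<-1<-2<-3<-45(<-[NH2:7]CC[N:1]5S(=O)(c5ccc(cc5)C)=O)<-[cH-]5[cH]4[cH]3[cH]1[cH]52>>c1ccc([C@@H]2C[C@H:5]([OH:4])c3ccccc3O2)nc1.[Ir+:3]<-1<-2<-3<-45([NH:7]CC[N:1]5S(=O)(=O)c5ccc(cc5)C)<-[cH]5[cH]1[cH]4[cH]3[cH-]25`. As the drawing has it, C5-H3 and O4-H7 form, and Ir3-H3 and N7-H7 break. The step is the reduction of a carbonyl group by an iridium hydride and the amine bound beside it. The hydrogen H3 sits on the metal and the hydrogen H7 on N7, and the ketone that receives them has its carbonyl, O4 on C5, inside a ring fused to a benzene ring. Both energies and geometries rest on the neural network potential OrbMol v2.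

Reading the drawing begins with its notation. Arrows mark atoms through which ligands lend electrons to the metal, and neighbouring carbons with arrows are held side-on as one unit. At the start Ir3 holds cyclopentadienyl and a tosylated ethylenediamine. The diamine holds Ir3 through N1 and N7, which an ethylene bridge joins into a chelate ring, and N1 carries the sulfonyl group with its tolyl ring. The whole is neutral, as the charges drawn on the metal and on its ring cancel. In the ketone, the ring that holds C5 also holds an ether oxygen on the benzene ring, and the carbon next to that oxygen carries the pyridine ring and a fixed configuration. After the step, C5 carries O4, the former H3 and a fixed configuration of its own, and N7 keeps Ir3 and its remaining hydrogen. The pyridine ring, the benzene ring and the ether oxygen keep their bonds throughout.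

The drawing leaves some matters open. Do the partners stay in contact once the hydrogens have moved? At the start and at the end the two molecules make up a single complex. In what arrangement do they meet? In the arrangement computed, the aromatic ring on C5 points away from the ring ligand of Ir3. How far has each hydrogen travelled at the transition state? At the saddle point the hydride lies nearer to carbon than to the metal but still bridges both, and the proton is on the move.

Ir3-H3 is 1.59 Å before the step and 1.93 Å at the saddle; at the transition state C5-H3 is 1.24 Å, after the step 1.10 Å. Before the step N7-H7 is 1.02 Å, at the saddle point 1.20 Å; after the step O4-H7 stands at 0.97 Å. No length is given for O4-H7 at the saddle point, where the method is less sure. Each moving hydrogen sits between its partners: at the transition state the angle Ir3-H3-C5 comes to 149°, and at the transition state the angle N7-H7-O4 comes to 164°. The carbonyl link follows the hydrogens: before the step O4-C5 is 1.22 Å, at the transition state 1.32 Å, after the step 1.42 Å. The chelate nitrogens answer on the metal side: Ir3-N7 passes from 2.13 Å before the step to 2.08 Å at the saddle point and to 1.93 Å after the step, and Ir3-N1 is 2.08 Å before the step, 2.06 Å in the transition structure and 2.02 Å after the step.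

OrbMol v2 was fitted to ωB97M-V/def2-TZVPD; a small network taught at that level on similar steps corrected its electronic energies. What does the passage cost? Barriers are counted from the starting minimum, in gas-phase electronic energy. The forward direction demands a climb of 28.7 kcal/mol to the saddle point. The start is one located arrangement of the partners, in one conformer, which need not be the lowest. The step ends 12.1 kcal/mol above its start, and the complex there meets a return barrier of 16.6 kcal/mol. Zero-point energy is not part of the electronic energies, while a hydrogen moves in this step.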